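`O=C1NCC[CH2:9][NH:3]1`

What sits on the reacting atoms before anything happens? Read the drawing and you find a ring nitrogen, N3, flanked by a carbonyl carbon on one side and a ring carbon, C9, on the other: `O=C1NCC[CH2:9][NH:3]1>>O=C1NCC[CH-:9][NH2+:3]1`.

The bonds that change in this step: a hydrogen-nitrogen bond forms and a carbon-hydrogen bond breaks; the members of its class, steps that start from one molecule, drawn from two public data sets and recomputed here, share this pattern. Membership goes by the changing bonds and by which of them share an atom, not by what else the molecule bears; the largest member has 9 non-hydrogen atoms.

What do you have on the left? A six-membered ring, a cyclic urea: the carbonyl carbon carries both ring nitrogens, and a chain of three methylene groups joins those nitrogens at their other ends. C9 is the methylene carbon of that chain bonded to N3; it bears H9 and a second hydrogen, and its remaining neighbour is the middle methylene group. N3 bears one hydrogen of its own. How far apart are the two reacting atoms? You count the ring from C9 to N3 and find no atom between them: they are directly bonded. The C9-H9 bond breaks, the N3-H9 bond forms, and H9 goes from C9 to the nitrogen next door. What is new on the right? N3 now bears two hydrogens and a formal positive charge, while C9 bears one hydrogen and a formal negative charge, on adjacent ring atoms.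

Counted from the minimum at the reactant end of the path: electronic energies, gas phase, geometries from B3LYP-D3(BJ)/def2-SVP throughout. Between M06-2X/def2-TZVP and ωB97M-V/def2-TZVP this step's barrier moves by -1.4 kcal/mol: from 89.2 kcal/mol to 87.8 kcal/mol. The class's own record, 223 steps computed alike: a median move of -1.2 kcal/mol, eight of ten from -2.5 kcal/mol to 0.0 kcal/mol: this step lies inside that span. The class's median move, -1.2 kcal/mol, is smaller than the allowance, so it is the allowance that counts; the barrier at ωB97M-V/def2-TZVP of a next step computed alike is estimated by its barrier at M06-2X/def2-TZVP with the class's median added, give or take 1.3 kcal/mol: it held in eight of ten or more of these steps. If nothing is added, this step's barrier at M06-2X/def2-TZVP is 1.4 kcal/mol off the one at ωB97M-V/def2-TZVP; with the median added the sum reads 88.0 kcal/mol and misses by 0.2 kcal/mol: within the allowance. This step is itself among the 223 steps counted.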